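Bonds to make and break, read off `C[C:6]#[N+:5][CH2-:7].c1csc([C:1]#[CH:4])c1>>C[C:6]1=[N:5][CH2:7][C:1](c2cccs2)=[CH:4]1`: C6-C4 and C7-C1 have to be made, and the drawing marks none to break.

The step drawn here, read from left to right, is a 1,3-dipolar cycloaddition of a nitrile ylide to an alkyne.

In the nitrile ylide `[CH2-:7][N+:5]#[C:6]C`, C6 carries a methyl group and a triple bond to N5, N5 bears the formal plus charge, and C7 is a methylene end with the formal minus charge. The alkyne `[CH:4]#[C:1]c1cccs1` is terminal: C4 carries one hydrogen, and C1 carries a thiophene ring, joined through the ring carbon next to sulfur. The pairing as drawn puts the methylene end C7 on the carbon that bears the thiophene, and the methyl-bearing C6 on the terminal C4. C4-C1 is drawn triple in the alkyne and double in the product `C[C:6]1=[N:5][CH2:7][C:1](c2cccs2)=[CH:4]1`, and the triple bond at N5 is drawn double there too. New in that product is a five-membered ring of C6, N5, C7, C1 and C4, with no formal charges left; C7 is now a ring methylene between N5 and C1.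

Geometries from B3LYP-D3(BJ)/def2-SVP; on them electronic energies in the gas phase, barriers from the separated molecules. From B3LYP-D3(BJ)/def2-SVP to B3LYP-D3(BJ)/def2-TZVP this step's barrier goes from 4.7 kcal/mol to 6.7 kcal/mol: by +2.0 kcal/mol. For that change the class's median is +1.6 kcal/mol over 415 steps computed alike; eight of ten lie between +1.3 kcal/mol and +2.2 kcal/mol; this step lies inside that span. Take what B3LYP-D3(BJ)/def2-SVP gives for the barrier of a next step computed alike, add the class's median, and the result estimates the B3LYP-D3(BJ)/def2-TZVP barrier within an allowance of 0.6 kcal/mol: of the steps counted, eight of ten or more bear that out. Before anything is added, this step's two barriers stand 2.0 kcal/mol apart; once the median is added the distance is 0.4 kcal/mol (the sum: 6.3 kcal/mol): within the allowance. The 415 steps counted include this step.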